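Let us look at the groups on the reacting atoms in `C/[N+:1]([O-:6])=[CH:2]/c1ccccc1Cl.C/[CH:4]=[CH:3]\C=O>>C[N:1]1[O:6][C@@H:3](C=O)[C@@H:4](C)[C@H:2]1c1ccccc1Cl`. N1 carries a methyl group and O6, and C2 carries an ortho-chlorophenyl ring and one hydrogen. On the other partner, C4 carries a methyl group and C3 carries a formyl group. As drawn, C2-C4 forms and O6-C3 forms, closing a ring of five atoms. C2-N1 drops to a single bond, and C4-C3 drops to a single bond.

The step drawn here, read from left to right, is a 1,3-dipolar cycloaddition of a nitrone to an alkene.

Before we write any number, what would a forecaster say from these structures alone? The forecaster reasoned that the formyl group should help by lowering the acceptor orbital of the alkene. It reasoned that the methyl group on C4 would blunt that carbon and resist the approach of C2. The forecaster expected the extra substitution to push the barrier upward. It argued that two new sigma bonds in place of two pi bonds should release energy. The forecaster expected the weak nitrogen-oxygen bond and the lost conjugation of the aldehyde to temper that release.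

Now we need a common footing for the climb: the level is ωB97M-V/def2-TZVP//B3LYP-D3(BJ)/def2-SVP in the gas phase, the energies are given in electronic energy and a barrier is counted from the separated molecules, unless something else is named. The transition state computed for this step is the exo one. The calculation gives a barrier of 14.6 kcal/mol at ωB97M-V/def2-TZVP//B3LYP-D3(BJ)/def2-SVP in the gas phase, in electronic energy, above the separated molecules. The blind forecast of 16.0 kcal/mol for the barrier in electronic energy above the separated molecules at ωB97M-V/def2-TZVP//B3LYP-D3(BJ)/def2-SVP in the gas phase was 1.4 kcal/mol too high, which counts as a hit.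

Let us stay on this one saddle point and change the kind of energy. With zero-point energy we have a barrier of 16.1 kcal/mol at ωB97M-V/def2-TZVP//B3LYP-D3(BJ)/def2-SVP in the gas phase, in electronic energy with zero-point energy, above the separated molecules. Enthalpy brings us to a barrier of 15.4 kcal/mol at ωB97M-V/def2-TZVP//B3LYP-D3(BJ)/def2-SVP in the gas phase, in enthalpy, above the separated molecules. Free energy comes next, and we write down a barrier of 30.1 kcal/mol at ωB97M-V/def2-TZVP//B3LYP-D3(BJ)/def2-SVP in the gas phase, in free energy (harmonic, 1 atm), above the separated molecules. The treatment of low modes after Grimme gives each vibration an entropy between that of a harmonic oscillator and that of a free rotor, nearer the rotor the softer the vibration, while zero-point energy and enthalpy stay harmonic. That treatment gives a barrier of 30.5 kcal/mol at ωB97M-V/def2-TZVP//B3LYP-D3(BJ)/def2-SVP in the gas phase, in free energy (low modes after Grimme, 1 atm), above the separated molecules. The standard state is the last thing on this list, and the harmonic treatment now gives a barrier of 28.2 kcal/mol at ωB97M-V/def2-TZVP//B3LYP-D3(BJ)/def2-SVP in the gas phase, in free energy (harmonic, 1 M), above the separated molecules. The low modes after Grimme give a barrier of 28.6 kcal/mol at ωB97M-V/def2-TZVP//B3LYP-D3(BJ)/def2-SVP in the gas phase, in free energy (low modes after Grimme, 1 M), above the separated molecules on that same footing.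

Now we keep the geometries and change the method. Level after level on the same structures (the saddle point and the minima on both sides, from B3LYP-D3(BJ)/def2-SVP), the barrier in electronic energy above the separated molecules in the gas phase reads 9.5 kcal/mol at B3LYP-D3(BJ)/def2-SVP, 21.8 kcal/mol at B3LYP/6-31G(d), 13.4 kcal/mol at M06-2X/6-311+G(d,p) and 14.6 kcal/mol at ωB97M-V/def2-TZVP. Two differences belong on the board. First, with B3LYP-D3(BJ)/def2-SVP as the reference, B3LYP/6-31G(d)//B3LYP-D3(BJ)/def2-SVP gives a barrier, counted from the separated molecules, that is 12.3 kcal/mol higher, in electronic energy in the gas phase. Next, with B3LYP-D3(BJ)/def2-SVP as the reference, M06-2X/6-311+G(d,p)//B3LYP-D3(BJ)/def2-SVP gives a barrier, counted from the separated molecules, that is 3.9 kcal/mol higher, in electronic energy in the gas phase.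

Where does the step lead? The path shows a -10.4 kcal/mol reaction energy at B3LYP-D3(BJ)/def2-SVP in the gas phase, in electronic energy, between the minima at the two ends of the path. The path also shows a -20.4 kcal/mol reaction energy at ωB97M-V/def2-TZVP//B3LYP-D3(BJ)/def2-SVP in the gas phase, in electronic energy, between the minima at the two ends of the path. The separated molecules give a -28.2 kcal/mol reaction energy at ωB97M-V/def2-TZVP//B3LYP-D3(BJ)/def2-SVP in the gas phase, in electronic energy, between the separate, relaxed molecules of the two sides. The blind forecast of -22.0 kcal/mol for the reaction energy in electronic energy between the separate, relaxed molecules of the two sides at ωB97M-V/def2-TZVP//B3LYP-D3(BJ)/def2-SVP in the gas phase was 6.2 kcal/mol too high.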